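How far has each of the two ring bonds come apart at the saddle point, and what does it cost to split this ring?

I read the reactant, `C[C:2]1=[CH:3][NH:9][C:8]1=O`. It is a ring of four atoms: C2, C3, N9, C8. C2 carries a methyl group and is double-bonded to C3. C3 carries one hydrogen and is bonded to N9. N9 carries a hydrogen and is bonded to C8. C8 carries the carbonyl oxygen and is bonded to C2, which closes the ring.

Now the products, `C[C:2]#[CH:3]` and `O=[C:8]=[NH:9]`. One fragment keeps C2 and C3. The other keeps C8 and N9. So two ring bonds must go. C8-C2 breaks. N9-C3 breaks. The other two ring bonds stay and are drawn with one bond added each: C2-C3 as a triple bond, N9-C8 as a double bond. All four reacting atoms are the ring itself, so the transition state is that ring of four atoms.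

The two breaking bonds differ in kind. One joins two carbons, the other joins nitrogen to carbon. How long is each at the saddle point? The calculation gives C8-C2 at 1.77 Å and N9-C3 at 2.22 Å at the transition state.

Lengths of two kinds of bond are hard to set side by side. I want bond orders. I fix the terms: charges are IAO charges and bond orders are Wiberg bond orders in the IAO basis, at B3LYP-D3(BJ)/def2-SVP on the data set's geometries. For the two breaking bonds, the bond order of C8-C2 at the transition state, 0.54, is larger than that of N9-C3, 0.27. As shares of each bond's own change, C8-C2 stands at 43% of its change in bond order at the transition state, and N9-C3 stands at 74% of its change in bond order. I commit to that: at the transition state, N9-C3 is further along than C8-C2.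

What of the two bonds that stay? The calculation gives a C2-C3 bond order of 2.22 at the transition state and an N9-C8 bond order of 1.54.

Does the saddle point look like the ring or like the two fragments? On average, the two breaking bonds have made 58% of their change in bond order on average, and the saddle point is central.

Does charge build up where N9-C3 opens? The calculation puts -0.57 e on N9 at the transition state and -0.01 e on C3.

Now the energies. The convention comes before any of them: unless something else is named, an energy here is an electronic energy at B3LYP-D3/TZVP in the gas phase, and a barrier is counted from the reactant as the data set optimised it on its own. The energies are the RGD1 data set's own, at B3LYP-D3/TZVP; the set assigned the saddle point to this reaction with a trained classifier and reports no path followed from it at a DFT level; bond orders and charges are ours, at B3LYP-D3(BJ)/def2-SVP on the data set's geometries.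

How high is the climb? The calculation gives a 47.5 kcal/mol barrier in electronic energy at B3LYP-D3/TZVP in the gas phase (above the reactant as the data set optimised it on its own).

How do the two sides compare? The calculation gives a reaction energy of 2.6 kcal/mol in electronic energy at B3LYP-D3/TZVP in the gas phase (between the molecules of the two sides, each as the data set optimised it on its own).

And the way back, the two fragments closing to the ring? For that the calculation gives a reverse barrier of 44.8 kcal/mol in electronic energy at B3LYP-D3/TZVP in the gas phase (above the separate products, each as the data set optimised it on its own).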